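`O=[N+]([O-])c1cccc(C[C:3]#[CH:7])c1.C1CO[BH:6]O1`

The bonds to be made and broken here are C7-B6, C3-H6 and B6-H6, their heavy atoms all marked in the labelled reaction `O=[N+]([O-])c1cccc(C[C:3]#[CH:7])c1.C1CO[BH:6]O1>>O=[N+]([O-])c1cccc(C/[CH:3]=[CH:7]/[B:6]2OCCO2)c1`.

As drawn, from left to right, this step is a hydroboration of an alkyne by a free monomeric borane, boron and hydrogen adding to one side over four centres.

The alkyne, `O=[N+]([O-])c1cccc(C[C:3]#[CH:7])c1`, is a benzene ring bearing a nitro group and, with one ring carbon between them, a methylene carbon. That methylene carbon is bonded to C3, and C3 is triply bonded to C7, the terminal carbon, which carries one hydrogen. The borane, `C1CO[BH:6]O1`, is a five-membered ring of B6, two oxygens and two methylene carbons; each oxygen is bonded to B6, the two methylene carbons are bonded to one another, and H6 is the one atom on B6 outside the ring.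

On the product side, `O=[N+]([O-])c1cccc(C/[CH:3]=[CH:7]/[B:6]2OCCO2)c1`, C7-B6 is a new bond and C3-H6 is a new bond, while B6-H6 is gone: H6 passes from B6 to C3. C7-C3, triple in the alkyne, is drawn double in the product. C3 now carries the methylene carbon, C7 and the former H6; C7 carries B6, C3 and its own hydrogen; B6 carries its two ring oxygens and C7. The two reactants have become a single molecule, in which the benzene ring and the boron ring are linked through a chain of three carbons: the methylene carbon, C3 and C7. The double bond is drawn with B6 and the methylene carbon on opposite sides, and with B6 and H6 on the same side.

The geometries come from B3LYP-D3(BJ)/def2-SVP and stay the same at both levels; by reaction energy is meant the difference between the separate, relaxed molecules of the two sides; the comparison is of electronic energies in the gas phase.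

From B3LYP/def2-SVP to B3LYP-D3(BJ)/def2-SVP this step's reaction energy goes from -49.7 kcal/mol to -53.6 kcal/mol; the shift is -3.9 kcal/mol.

For this class (155 counted steps), the shift has a median of -5.3 kcal/mol, eight of ten from -7.7 kcal/mol to -4.1 kcal/mol; this step, one of those counted, lies over that span.

For a further step of this class, the estimate of the reaction energy at B3LYP-D3(BJ)/def2-SVP is the value at B3LYP/def2-SVP less 5.3 kcal/mol, usually to within 2.4 kcal/mol, that span's farthest reach from its median; such a margin covers the move from one level to the other and says nothing of the error left at the second.

On this step: -49.7 kcal/mol less 5.3 kcal/mol gives -55.0 kcal/mol; the value computed at B3LYP-D3(BJ)/def2-SVP is -53.6 kcal/mol, a gap of 1.4 kcal/mol, inside the margin; if the 5.3 kcal/mol is left out, the gap comes to 3.9 kcal/mol; a step beyond the span's end nearer the median can still lie inside the margin, which is the span's longer side.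

How often such an estimate holds was counted on some computed cases of the class; for further cases it may hold less often.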